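The labelled atoms in `[H]/N=[C:1](/C)[C:9](C)(N)[N:4]=[C:8]=N>>[H]/N=[C:8](\[N:4]=[C:9](/C)N)[C:1](/C)=N\[H]` name the bonds that have to be made and broken. A carbon-carbon bond forms, a carbon-carbon bond breaks, a carbon-nitrogen single bond becomes a double bond and a carbon-nitrogen double bond becomes a single bond: this step and the other members of its class, steps that start from one molecule, taken from two public data sets and computed anew, share this pattern of bonds. The class takes in which changing bonds share an atom and leaves out all else in a structure; in size the members go up to 10 non-hydrogen atoms.

Which bonds are they here? C8-C1 has to be made and C9-C1 has to be broken. C9-N4 rises to a double bond, and C8-N4 drops to a single bond.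

What does the reactant bring to these bonds? It is an open-chain carbodiimide. C8 is the central carbon of that unit, double-bonded to N4 on one side and to a terminal imino nitrogen carrying one hydrogen on the other. N4 is joined by a single bond to C9, a saturated carbon that bears a methyl group, an amino group and C1. C1 is an imine carbon with a methyl group and an imino nitrogen carrying one hydrogen.

Which atoms make up the ring at the saddle point? C1, C8, N4 and C9 are the four reacting atoms of that ring.

What is new in the product? Two imine carbons, C1 and C8, are now bonded to each other, and C9 bears a double bond to N4 beside its methyl and amino groups.

The two barriers told here count from the minimum at the reactant end of the path; in this class one molecule passes through the saddle point; all at B3LYP-D3(BJ)/def2-SVP in the gas phase, the geometries and harmonic frequencies too. No vibration is ever at rest; what all of them keep at absolute zero is the zero-point energy, and its change enters the barrier. This step's barrier goes from 63.4 kcal/mol in electronic energy to 60.9 kcal/mol with zero-point energy: by -2.5 kcal/mol. 139 steps of the class are counted: their median correction is -2.6 kcal/mol, and four of five run from -3.7 kcal/mol to -1.7 kcal/mol; this step's correction lies inside that range. With only the electronic barrier of a further step in hand: take off 2.6 kcal/mol, keep 1.1 kcal/mol as margin; at least four of five counted steps lay inside. For this step the median correction gives 60.8 kcal/mol, the computed barrier 60.9 kcal/mol: a gap of 0.1 kcal/mol, inside the margin.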